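What changes between the two sides of this step, and how far apart do its two reaction energies lie?

Let us begin with the drawing and with the groups on the reacting atoms: `C[SiH:5](C)[O:3]/[CH:6]=[CH:2]\[CH:9]=[N:8]\C1OCCO1>>C[SiH:5](C)[N:8](C1OCCO1)/[CH:9]=[CH:2]\[CH:6]=[O:3]`. The step drawn here, read from left to right, is a 1,5-shift of a silyl group from oxygen to nitrogen.

On the left stands a silyl enol ether that also carries an imine. Si5 bears two methyl groups and one hydrogen, and it is bonded to O3, the enol ether oxygen. A chain of five atoms, O3, C6, C2, C9 and N8, runs from that oxygen to the imine nitrogen, with double bonds at C2-C6 and N8-C9. N8 carries a five-membered ring with two oxygen atoms, a dioxolane joined through the ring carbon that lies between those oxygens. The drawing has O3 and C9 cis on the C2-C6 double bond.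

On the right stands one molecule again: an aldehyde at the C6 end of the chain and a silylated enamine nitrogen at the other end. The new bond on the product side is N8-Si5, and the bond that is gone is O3-Si5. C6-O3 rises to a double bond, and C9-C2 rises to a double bond. N8-C9 drops to a single bond, and C2-C6 drops to a single bond. The drawing has N8 and C6 cis on the C9-C2 double bond.

The two reaction energies told here are taken between the reactant and the product, each at its lowest located minimum, as the product side's energy less the reactant side's; the level is B3LYP-D3(BJ)/def2-SVP in the gas phase, for geometries and harmonic frequencies too; throughout this class one molecule becomes another; free energies are for ideal gases at 298.15 K, each species at 1 atm. This step's reaction energy is -2.1 kcal/mol in electronic energy and -0.3 kcal/mol in free energy: a correction of +1.8 kcal/mol. The entropy term alone comes to +1.5 kcal/mol: as many molecules leave as entered, and what changes is mostly vibration; beside the entropy term stands +0.3 kcal/mol of zero-point energy and thermal enthalpy. Across all classes, over 14,077 computed steps in which one molecule becomes another (none larger than 26 non-hydrogen atoms), the corrections have their median at 0.0 kcal/mol; -1.7 kcal/mol to +2.8 kcal/mol holds four in five; for any such step of a class not counted here the electronic reaction energy stands as the estimate; margin 2.8 kcal/mol. Counting this class alone, 66 steps give a median correction of +1.4 kcal/mol, four in five between +0.3 kcal/mol and +2.5 kcal/mol; this step lies inside that range. The finer rule puts the reaction energy in free energy of a further step of the class at its electronic reaction energy plus 1.4 kcal/mol, margin 1.1 kcal/mol (how far that range reaches from its median); the two margins come from how far the corrections scatter; the error of the level itself is in neither. This step by the coarser rule: -2.1 kcal/mol unchanged, against -0.3 kcal/mol from the calculation, a gap of 1.8 kcal/mol, inside that rule's margin of 2.8 kcal/mol. The class's rule, worked likewise: -2.1 kcal/mol plus 1.4 kcal/mol gives -0.7 kcal/mol, 0.4 kcal/mol from the computed -0.3 kcal/mol, inside the class's margin of 1.1 kcal/mol; the nearer estimate is the class's.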